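Notes on one step, for later: `C[CH3:2].N/[N:7]=[CH:8]\O>>C[CH2:2][CH:8](O)[NH:7]N`, where partner A is `C[CH3:2]`, which bears C2 and H2, and partner B is `N/[N:7]=[CH:8]\O`, which bears N7 and C8.

The forecaster reasoned that breaking C2-H2 would be expensive, since partner A offered no pi system or heteroatom to weaken it. It reasoned that C8 would be a poor electrophile, since the hydroxyl group and the amino group on N7 would both push electrons toward the carbon end of the double bond. The forecaster thought that N7 should be a reasonable acceptor for the hydrogen, and that the new H2-N7 bond should pay back part of the cost. It judged that trading C2-H2 and the pi bond of C8-N7 for C2-C8 and H2-N7 would leave little net driving force. The forecaster concluded that two unactivated partners would have to pay for all of this in the barrier. For the saddle point, the forecaster pictured a hydrogen already close to N7 and a C2-C8 bond still long and partly formed. The forecaster reasoned that a step close to thermoneutral should have its transition state midway between reactants and product, and that this meant a central one.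

Back to the drawing, before any number. Partner A is a bare two-carbon chain: C2 carries hydrogens, among them H2, and a methyl group. Partner B is a short chain with C8 doubly bonded to N7, a hydroxyl group on C8 and an amino group on N7. In the product, C8 carries the hydroxyl group, C2 and N7, and the former H2 sits on N7. Two bonds form, C2-C8 and H2-N7, one breaks, C2-H2, and C8-N7 drops to a single bond. The questions for the calculation are how high the climb is, how long the changing bonds are at the saddle point, and how far each has moved.

How high, then? Barriers are counted from the complex of the two partners; unless something else is named they are given in electronic energy, in the gas phase, at ωB97M-V/def2-TZVP//B3LYP-D3(BJ)/def2-SVP. The cost can be split by partner: the 46.8 kcal/mol of electronic energy to distort partner A, the 10.5 kcal/mol of electronic energy to distort partner B and the electronic interaction energy of 23.2 kcal/mol between them add up to the barrier of 80.5 kcal/mol in electronic energy above the separated molecules at B3LYP-D3(BJ)/def2-SVP in the gas phase. Of the two partners, the electronic distortion energy of partner B at B3LYP-D3(BJ)/def2-SVP in the gas phase, 10.5 kcal/mol, is smaller than that of partner A, 46.8 kcal/mol. For the frontier orbitals, the gap from the HOMO of partner B to the LUMO of partner A at B3LYP-D3(BJ)/def2-SVP, 8.3 eV, is smaller than the gap from the HOMO of partner A to the LUMO of partner B at B3LYP-D3(BJ)/def2-SVP, 9.9 eV. The height to remember for this step is a barrier in electronic energy above the complex of the two partners at ωB97M-V/def2-TZVP//B3LYP-D3(BJ)/def2-SVP in the gas phase that comes to 87.8 kcal/mol. The blind forecast of 50.0 kcal/mol for the barrier in electronic energy above the complex of the two partners at ωB97M-V/def2-TZVP//B3LYP-D3(BJ)/def2-SVP in the gas phase was 37.8 kcal/mol too low.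

Now the geometry. In the calculation, the reacting atoms C2, H2, N7 and C8 form a ring of four atoms at the transition state. For the new carbon-carbon bond, the optimised saddle point has a C2-C8 distance of 2.32 Å at the transition state, and the path ends with a C2-C8 distance of 1.54 Å at the product end of the path. The blind forecast of 2.15 Å for C2-C8 at the transition state was 0.17 Å too short. For the hydrogen arriving on nitrogen, the saddle point has an H2-N7 distance of 1.26 Å, and the path ends with an H2-N7 distance of 1.02 Å at the product end of the path. The blind forecast of 1.30 Å for H2-N7 at the transition state was 0.04 Å too long, which counts as a hit. The bond that breaks starts from a C2-H2 distance of 1.10 Å at the reactant end of the path and reaches a C2-H2 distance of 1.58 Å at the transition state.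

How far has each bond moved, and where has the charge gone? Bond orders are Wiberg bond orders in the IAO basis and charges are IAO charges, at B3LYP-D3(BJ)/def2-SVP. Charge shifts between the partners: partner A has taken up 0.12 e of charge at the transition state, and partner B has given up 0.12 e of charge at the transition state. The travelling atom H2 starts with a charge of 0.13 e on H2 at the reactant end of the path and reaches a charge of 0.27 e on H2 at the transition state. The carbon it leaves starts with a charge of -0.38 e on C2 at the reactant end of the path and reaches a charge of -0.55 e on C2 at the transition state.

The saddle point itself has a C2-C8 bond order of 0.26, an H2-N7 bond order of 0.45 and a C2-H2 bond order of 0.29. Beside these stands a C8-N7 bond order of 1.18. Turning to progress along each bond, C2-C8 stands at 27% of its change in bond order. Next, H2-N7 stands at 49% of its change in bond order. The breaking bond comes last on my list: C2-H2 stands at 70% of its change in bond order. At the transition state, H2-N7 is further along than C2-C8. Likewise, at the transition state, C2-C8 is less advanced than C2-H2. As for the overall shape, the path has a single stage. On average the three forming and breaking bonds stand at 48% of their change in bond order at the transition state. The blind forecast that the transition state would be central holds: the saddle point is central.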